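Student: How close does a forecast made from the drawn structures alone come to the calculated transition state for this loss of carbon dioxide?

Tutor: The forecaster thought at once of a ring on seeing `C=C[C:5](=[O:3])[C:7](C)(C)[C:6](=O)[OH:2]`. The acid hydrogen H2 is bonded to O2, and the ketone oxygen O3 is bonded to C5. Counting round through O2, H2, O3, C5, C7 and C6 gives six atoms. The bonds that change can be read off the drawing. O3-H2 forms, O2-H2 breaks and C7-C6 breaks. C5-O3 drops to a single bond, while C7-C5 and C6-O2 rise to double bonds. C6 leaves with its two oxygens as `O=C=O`, and what remains is the enol `C=CC(O)=C(C)C`.

From there the forecaster reasoned toward a barrier. It reasoned that the two methyl groups on C7 would support the developing double bond. It thought that the vinyl group on C5 would extend the conjugation of the enol, and that this should help as well. Against this, the forecaster argued that a cyclic arrangement would have to be reached and a carbon-carbon single bond given up with no catalyst or solvent to assist. The barrier it settled on was expected to reflect both sides of that balance.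

On geometry, the forecaster pictured the carbon-carbon bond stretched past its normal length yet still partly intact. It expected the hydrogen to lie roughly midway between the two oxygens. The forecaster judged that bond breaking and hydrogen transfer would stand at about the same middle point, and that the transition state would therefore be central.

Now to what the calculation gives, geometry before energy. The reacting atoms do form a ring of six atoms at the transition state, and the path has a single stage. The starting geometry has O2-H2 measuring 0.99 Å at the reactant end of the path and C7-C6 measuring 1.57 Å. At the saddle point the calculation gives 1.05 Å for O3-H2 and 1.47 Å for O2-H2 and 1.89 Å for C7-C6 at the transition state. For scale on the new bond, the enol ends with O3-H2 measuring 0.97 Å at the product end of the path.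

Distances tell where the atoms are; how much bonding is left is a separate question. A word on terms: by bond order is meant the Wiberg bond order in the IAO basis, by charge the IAO charge, at B3LYP-D3(BJ)/def2-SVP. The calculation gives O3-H2 with a bond order of 0.62 at the transition state and O2-H2 with a bond order of 0.23. For the carbon-carbon bond, the bond order of C7-C6 at the transition state, 0.50, is larger than that of O2-H2, 0.23. Expressed as progress, O3-H2 has made 69% of its change in bond order at the transition state, and C7-C6 has made 44% of its change in bond order. Hydrogen transfer is thus further along than carbon-carbon bond breaking, whereas the forecaster had expected the two to stand at about the same point. As for the sequence, along the path O3-H2 changes before C7-C6. Over the whole set, the three forming and breaking bonds have made 61% of their change in bond order on average at the transition state. The moving hydrogen carries 0.35 e on H2 at the reactant end of the path and 0.35 e on H2 at the transition state.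

Then the energies, and the convention for them: the level is ωB97M-V/def2-TZVP//B3LYP-D3(BJ)/def2-SVP in the gas phase and the energies are given in electronic energy, unless something else is named; a barrier is counted from the minimum at the reactant end of the path. The climb comes out as a 23.0 kcal/mol barrier in electronic energy above the minimum at the reactant end of the path at ωB97M-V/def2-TZVP//B3LYP-D3(BJ)/def2-SVP in the gas phase. Across the step the calculation gives a reaction energy of -1.5 kcal/mol in electronic energy between the minima at the two ends of the path at ωB97M-V/def2-TZVP//B3LYP-D3(BJ)/def2-SVP in the gas phase.

That leaves the item-by-item comparison you asked about. On the height of the climb: the blind forecast of 26.0 kcal/mol for the barrier in electronic energy above the minimum at the reactant end of the path at ωB97M-V/def2-TZVP//B3LYP-D3(BJ)/def2-SVP in the gas phase came out 3.0 kcal/mol too high. On the new bond to hydrogen: the blind forecast of 1.25 Å for O3-H2 at the transition state came out 0.20 Å too long. On the carbon-carbon bond: the forecast of 2.15 Å for C7-C6 came out 0.26 Å too long. On the character of the saddle point: the blind forecast that the transition state would be central does not hold: this is a late transition state.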